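The (methoxycarbonyl)methyl member: `COC(=O)C[N+:8](=[CH2:4])[CH-:6][C:10](C)=[C:5](C)[CH3:1]>>COC(=O)C[N:8]([CH3:4])/[CH:6]=[C:10](/C)[C:5](C)=[CH2:1]`

The 3-pyridyl member: `C[C:10]([CH-:6][N+:8](c1cccnc1)=[CH2:4])=[C:5](C)[CH3:1]>>C/[C:10](=[CH:6]/[N:8](c1cccnc1)[CH3:4])[C:5](C)=[CH2:1]`

As drawn, from left to right, either reaction is a [1,6] shift of hydrogen from a methyl group, cis to the dipole on the far carbon of the vinyl group, to the methylene end of a vinyl azomethine ylide, giving an N-methyl-1-aminodiene.

The one change between the two structures is the group on N8. In the (methoxycarbonyl)methyl member, N8 carries a methylene carbon joined to the ester group; in the 3-pyridyl member, N8 is bonded directly to a carbon of a six-membered ring with one ring nitrogen. The rest of the two reactants is identical. N8 has the formal positive charge and a double bond to the methylene carbon C4. C6, with one hydrogen and the formal negative charge, is also bonded to N8 and joined to C10. C10 bears a methyl group and has a double bond to C5; C5 bears a second methyl group and the methyl carbon C1, which holds H1.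

In both reactions H1-C1 breaks and H1-C4 forms. N8-C4 drops to a single bond, C10-C6 rises to a double bond, C5-C10 drops to a single bond and C1-C5 rises to a double bond. The changed group is next to a reacting atom: N8 links it to C4, the atom that gains H1. Neither product has formal charges: C4 ends as a methyl group on N8, and C6, C10, C5 and C1 make up a diene with N8 on C6.

The kind of energy and the medium stay the same throughout: electronic energy, in the gas phase; which barrier is the lower is said only for gaps over 1.0 kcal/mol; the geometries come from B3LYP-D3(BJ)/def2-SVP for both levels; the zero of both barriers is the reactant at its lowest located minimum.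

At M06-2X/def2-TZVP the barrier is 6.9 kcal/mol for the (methoxycarbonyl)methyl member and 5.3 kcal/mol for the 3-pyridyl member, a gap of 1.6 kcal/mol with the 3-pyridyl member as the lower.

At ωB97M-V/def2-TZVP, the (methoxycarbonyl)methyl member has a barrier of 6.5 kcal/mol and the 3-pyridyl member one of 5.6 kcal/mol, a gap of 0.9 kcal/mol: too close to call.

Set against M06-2X/def2-TZVP, ωB97M-V/def2-TZVP moves the (methoxycarbonyl)methyl member's barrier by -0.4 kcal/mol and the 3-pyridyl member's by +0.3 kcal/mol; the 3-pyridyl member's barrier less the (methoxycarbonyl)methyl member's makes a gap of -1.6 kcal/mol before the change and of -0.9 kcal/mol after, a move of 0.7 kcal/mol.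

With 80 pairs of 81 reactions of this class counted, a gap moves by 0.3 kcal/mol in the median where a barrier moves by 0.4 kcal/mol (sizes alone), and by 0.5 kcal/mol or less in eight pairs of ten; the order that is called at M06-2X/def2-TZVP, in 44 pairs, stands at ωB97M-V/def2-TZVP in 40, is turned round in none and is too close to call in 4; this pair is one of those counted.

Where a further pair of the class comes in, the gap at M06-2X/def2-TZVP stands for the gap at ωB97M-V/def2-TZVP, give or take 0.5 kcal/mol in eight cases of ten; a single barrier moves further, though by less than twice as much: 0.4 kcal/mol in the median against 0.3 kcal/mol; what is counted is what the change of level does to a pair's gap, not the error of either level.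

This pair's own move of the gap, 0.7 kcal/mol, lies beyond the 0.5 kcal/mol that covers eight cases of ten; the pair's order, called at M06-2X/def2-TZVP, comes too close to call at ωB97M-V/def2-TZVP.

How often such an estimate holds was counted on some computed cases of the class; for further cases it may hold less often.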